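`C#[C:5][N:8](C)C[C:6](N)=[O:1]`

Three groups sit on N8 in the reactant: a methyl group, an ethynyl group bound through its inner carbon C5, and a methylene carbon that links N8 to C6. C6 is the carbonyl carbon of a primary amide, so it bears the doubly bonded O1, an amino group and that methylene carbon. N8 carries no hydrogen, and the reactant is an open chain with no ring. The reacting atoms are N8, C5, C6 and O1, and the step as drawn reads `C#[C:5][N:8](C)C[C:6](N)=[O:1]>>C#[C:5][O:1][C@:6]1(N)C[N:8]1C`. The steps of its class are taken from two public data sets and computed anew: those in which the same pattern of bonds between the same elements forms, breaks and changes in order.

Two bonds form in this step. N8-C6 forms between the amine nitrogen and the carbonyl carbon, two atoms already linked through the methylene carbon. C5-O1 forms between the inner alkyne carbon and the carbonyl oxygen. N8-C5 breaks, so the ethynyl group leaves N8 and ends on O1. C6-O1 drops to a single bond. At the saddle point the reacting atoms N8, C6, O1 and C5 form a ring of four atoms. The methyl group on N8, the amino group on C6 and the methylene carbon between N8 and C6 keep their bonds as drawn, and the carbon-carbon triple bond stands on both sides of the arrow. The product holds a new three-membered ring of N8, C6 and the methylene carbon. In that ring N8 bears the methyl group, and C6, a stereocentre as drawn, bears the amino group and the ethynyloxy group, whose O1 is bound to C5.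

Counted from the minimum at the reactant end of the path: electronic energies, gas phase, geometries from B3LYP-D3(BJ)/def2-SVP throughout. From M06-2X/def2-TZVP to ωB97M-V/def2-TZVP this step's barrier goes from 81.0 kcal/mol to 80.5 kcal/mol: by -0.5 kcal/mol. Its class, 96 steps computed alike, has a median of -0.6 kcal/mol for that change, with eight of ten from -2.4 kcal/mol to +0.5 kcal/mol: this step lies inside that span. For a next step of this class computed alike: add the class's median to the barrier at M06-2X/def2-TZVP and allow for 1.8 kcal/mol: in eight of ten or more of these steps the sum lay that near the barrier at ωB97M-V/def2-TZVP. On this step itself 81.0 kcal/mol with the median added gives 80.4 kcal/mol, 0.1 kcal/mol from the 80.5 kcal/mol at ωB97M-V/def2-TZVP: within that allowance; with nothing added the two barriers lie 0.5 kcal/mol apart; this step is itself among the 96 steps counted.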